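`O=[S@@:3]1[CH2:6][CH:8]=[CH:4][CH2:7][O:1]1`

The question is what a trimethylsiloxy group on C8 does to the barrier for losing sulfur dioxide from a six-membered ring that holds sulfur and oxygen. In the hydrogen member, `O=[S@@:3]1[CH2:6][CH:8]=[CH:4][CH2:7][O:1]1`, the ring runs through O1, S3, C6, C8, C4 and C7 and back to O1, with a double bond between C8 and C4 and a second oxygen on S3. In the trimethylsiloxy member the group takes the place of the hydrogen on C8, and the reaction is drawn as `C[Si](C)(C)O[C:8]1=[CH:4][CH2:7][O:1][S@@:3](=O)[CH2:6]1>>C[Si](C)(C)O[C:8]([CH:4]=[CH2:7])=[CH2:6].O=[S:3]=[O:1]`. The two rings differ in that group alone.

C8 itself has no bond that breaks. The group stands on an atom of the ring double bond, next to C6, which loses its bond to S3. C7 lies two bonds away from C8, by way of C4, and C7-O1 breaks as well. C6-C8 and C4-C7 rise to double bonds, C8-C4 drops to a single bond, and O1-S3 rises to a double bond. The products are sulfur dioxide and a diene that keeps the group on C8.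

The forecaster pictured positive charge on C7 and C8 at the transition state and negative charge on the departing fragment. It expected the oxygen of the trimethylsiloxy group to stabilise the charge on C8 directly. The hydrogen member would have only plain allylic delocalization. The enol ether in the reactant should dampen this effect, but the forecaster judged that the transition state would profit more than the closed ring. The forecaster expected the trimethylsiloxy member to have the lower barrier, and it guessed a size for the gap.

For the energies, the level is ωB97M-V/def2-TZVP//B3LYP-D3(BJ)/def2-SVP in the gas phase and the energies are given in electronic energy, unless something else is named; a barrier is counted from the reactant at its lowest located minimum. The blind forecast that the trimethylsiloxy member would have the lower barrier holds: the barrier in electronic energy above the reactant at its lowest located minimum at ωB97M-V/def2-TZVP//B3LYP-D3(BJ)/def2-SVP in the gas phase for the hydrogen member, 26.0 kcal/mol, is higher than that for the trimethylsiloxy member, 18.4 kcal/mol. On the size of the effect, the blind forecast of 4.0 kcal/mol for the gap by which the trimethylsiloxy member would lie below the other, both barriers taken in electronic energy above the reactant at its lowest located minimum at ωB97M-V/def2-TZVP//B3LYP-D3(BJ)/def2-SVP in the gas phase, came out 3.6 kcal/mol too small. From one member to the other, the barrier in electronic energy above the reactant at its lowest located minimum at ωB97M-V/def2-TZVP//B3LYP-D3(BJ)/def2-SVP in the gas phase of the trimethylsiloxy member lies 7.6 kcal/mol below that of the hydrogen member.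

Now the two transition states, taken bond by bond. The bond orders are of Wiberg's kind, in the IAO basis and the charges are IAO charges, at B3LYP-D3(BJ)/def2-SVP. The group on C8 stands next to C6. The bond to ask about now is C6-S3. The share of its change in bond order that C6-S3 has made at the transition state of the hydrogen member, 56%, is larger than that at the transition state of the trimethylsiloxy member, 45%. Then comes C7-O1, the breaking bond on the other side of the ring. The share of its change in bond order that C7-O1 has made at the transition state of the trimethylsiloxy member, 63%, is larger than that at the transition state of the hydrogen member, 57%. At the transition state of the trimethylsiloxy member, C6-S3 is less advanced than C7-O1. Along the path as a whole, the transition state is central in both members.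

The atoms of the breaking bonds carry charge in both members. At the carbon end of C6-S3, the charge on C6 at the transition state of the hydrogen member, -0.35 e, is more positive than that at the transition state of the trimethylsiloxy member, -0.40 e. At the oxygen end of C7-O1, the charge on O1 at the transition state of the trimethylsiloxy member, -0.72 e, is more negative than that at the transition state of the hydrogen member, -0.68 e, and at its carbon end, the charge on C7 at the transition state of the hydrogen member, -0.12 e, and that at the transition state of the trimethylsiloxy member, -0.12 e, are about the same. By these IAO charges, the forecaster's guess of positive charge on C7 does not hold for the carbon atom itself in either member.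

The step ends with the two products apart. For that end point, the reaction energy in electronic energy between the separate, relaxed molecules of the two sides at ωB97M-V/def2-TZVP//B3LYP-D3(BJ)/def2-SVP in the gas phase for the hydrogen member, 8.8 kcal/mol, and that for the trimethylsiloxy member, 8.6 kcal/mol, are about the same. For comparison, the barrier in electronic energy above the reactant at its lowest located minimum at B3LYP-D3(BJ)/def2-SVP in the gas phase for the hydrogen member, 21.5 kcal/mol, is higher than that for the trimethylsiloxy member, 14.4 kcal/mol.

Does the share of change in C6-S3 at the transition state go along with the barrier here?

In this pair the lower barrier in electronic energy above the reactant at its lowest located minimum at ωB97M-V/def2-TZVP//B3LYP-D3(BJ)/def2-SVP in the gas phase goes with the smaller share of its change in bond order that C6-S3 has made at the transition state.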